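The bonds at stake in `Fc1cc(F)cc([CH2:4][OH:9])c1.C[CH:5]=[O:2]>>Fc1cc(F)cc([CH:4]=[O:9])c1.C[CH2:5][OH:2]` are four: H4-C5 and H9-O2 form, H4-C4 and O9-H9 break. The step drawn here, read from left to right, is an uncatalysed transfer of two hydrogens from an alcohol to a carbonyl group. Read off the drawing, H4 leaves C4, the carbon that carries the ring with its two fluorines, and ends on C5, the carbonyl carbon of the aldehyde, while H9 passes from O9 to O2. C4-O9 rises to a double bond and C5-O2 drops to a single bond. So the alcohol comes out as `O=Cc1cc(F)cc(F)c1` and the aldehyde as `CCO`. Each side of the drawing has one carbonyl group and one alcohol group, and the drawing alone puts no figure on the pass between them.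

How high is the barrier to moving both hydrogens? What energy separates the two sides? And how far do those two numbers differ from one level to the next?

The saddle point and the minima on both sides were optimised at B3LYP-D3(BJ)/def2-SVP, and each further level here is a single point on those geometries. Here the level is B3LYP-D3(BJ)/def2-SVP in the gas phase, energies are told in electronic energy and a barrier is measured from the separated molecules, save where something else is named. The calculation gives a barrier of 18.7 kcal/mol above the separated molecules, in electronic energy at B3LYP-D3(BJ)/def2-SVP in the gas phase. The step as a whole carries a reaction energy that comes to -1.8 kcal/mol between the separate, relaxed molecules of the two sides, in electronic energy at B3LYP-D3(BJ)/def2-SVP in the gas phase.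

Now only the basis set changes, and the first single point is B3LYP-D3(BJ)/def2-TZVP. Its saddle point stands at a barrier of 23.0 kcal/mol above the separated molecules, in electronic energy at B3LYP-D3(BJ)/def2-TZVP//B3LYP-D3(BJ)/def2-SVP in the gas phase. Alongside that comes a reaction energy that comes to -1.9 kcal/mol between the separate, relaxed molecules of the two sides, in electronic energy at B3LYP-D3(BJ)/def2-TZVP//B3LYP-D3(BJ)/def2-SVP in the gas phase. In electronic energy in the gas phase, the change from B3LYP-D3(BJ)/def2-SVP to B3LYP-D3(BJ)/def2-TZVP//B3LYP-D3(BJ)/def2-SVP raises the barrier, counted from the separated molecules, by 4.3 kcal/mol.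

Next comes another functional on the starting basis set, PBE0-D3(BJ)/def2-SVP. The saddle point now carries a barrier of 16.7 kcal/mol above the separated molecules, in electronic energy at PBE0-D3(BJ)/def2-SVP//B3LYP-D3(BJ)/def2-SVP in the gas phase. For the two sides there is a reaction energy that comes to -1.2 kcal/mol between the separate, relaxed molecules of the two sides, in electronic energy at PBE0-D3(BJ)/def2-SVP//B3LYP-D3(BJ)/def2-SVP in the gas phase. In electronic energy in the gas phase, the change from B3LYP-D3(BJ)/def2-SVP to PBE0-D3(BJ)/def2-SVP//B3LYP-D3(BJ)/def2-SVP lowers the barrier, counted from the separated molecules, by 2.0 kcal/mol.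

That functional then gets the basis set of the first single point, which makes PBE0-D3(BJ)/def2-TZVP. The saddle point stands at a barrier of 19.9 kcal/mol above the separated molecules, in electronic energy at PBE0-D3(BJ)/def2-TZVP//B3LYP-D3(BJ)/def2-SVP in the gas phase. With it goes a reaction energy that comes to -1.4 kcal/mol between the separate, relaxed molecules of the two sides, in electronic energy at PBE0-D3(BJ)/def2-TZVP//B3LYP-D3(BJ)/def2-SVP in the gas phase. In electronic energy in the gas phase, the change from B3LYP-D3(BJ)/def2-SVP to PBE0-D3(BJ)/def2-TZVP//B3LYP-D3(BJ)/def2-SVP raises the barrier, counted from the separated molecules, by 1.2 kcal/mol.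

Two levels remain, and the first of them is ωB97M-V/def2-TZVP. Here the saddle point carries a barrier of 27.9 kcal/mol above the separated molecules, in electronic energy at ωB97M-V/def2-TZVP//B3LYP-D3(BJ)/def2-SVP in the gas phase. The two sides come with a reaction energy that comes to -0.6 kcal/mol between the separate, relaxed molecules of the two sides, in electronic energy at ωB97M-V/def2-TZVP//B3LYP-D3(BJ)/def2-SVP in the gas phase. In electronic energy in the gas phase, the change from B3LYP-D3(BJ)/def2-SVP to ωB97M-V/def2-TZVP//B3LYP-D3(BJ)/def2-SVP raises the barrier, counted from the separated molecules, by 9.2 kcal/mol.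

One more is left, and its saddle point stands at a barrier of 27.0 kcal/mol above the separated molecules, in electronic energy at ωB97X-D/6-311+G(d,p)//B3LYP-D3(BJ)/def2-SVP in the gas phase. Beside that stands a reaction energy that comes to -0.8 kcal/mol between the separate, relaxed molecules of the two sides, in electronic energy at ωB97X-D/6-311+G(d,p)//B3LYP-D3(BJ)/def2-SVP in the gas phase. In electronic energy in the gas phase, the change from B3LYP-D3(BJ)/def2-SVP to ωB97X-D/6-311+G(d,p)//B3LYP-D3(BJ)/def2-SVP raises the barrier, counted from the separated molecules, by 8.3 kcal/mol.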